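`c1ccc([C:6]2=[CH:8][C:7](=[O:5])[C:10](=[O:4])[O:3]2)c(C2OCCO2)c1>>c1ccc([C:6]([CH:8]=[C:7]=[O:5])=[O:3])c(C2OCCO2)c1.[C-:10]#[O+:4]`

`Fc1cccc(-c2ccccc2[C:6]2=[CH:8][C:7](=[O:5])[C:10](=[O:4])[O:3]2)c1>>Fc1cccc(-c2ccccc2[C:6]([CH:8]=[C:7]=[O:5])=[O:3])c1.[C-:10]#[O+:4]`

The two reactions drawn here belong to one class: read from left to right, each is a loss of carbon monoxide from a furan-2,3-dione to an alpha-oxoketene.

The 1,3-dioxolan-2-yl member and the 3-fluorophenyl member share their reacting core: a five-membered ring of four carbons and one oxygen, with two neighbouring carbonyl groups, and a benzene ring attached to it. Going round the ring, O3 links C6 to C10, C10 carries the carbonyl oxygen O4, C7 carries the carbonyl oxygen O5, and C8 bears a hydrogen and stands between C7 and C6, double-bonded to C6. The benzene ring hangs on C6. Two bonds break in each reaction, O3-C10 and C10-C7, and no new connection between atoms forms. C10 leaves with O4 as carbon monoxide, and C10-O4 rises to a triple bond. In the open chain that remains, O3-C6 rises to a double bond, C8-C6 drops to a single bond and C7-C8 rises to a double bond, so C8, C7 and O5 make up the ketene end.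

The one change is the group on the benzene carbon next to the one that carries C6. In the 1,3-dioxolan-2-yl member it is a saturated five-membered ring, attached through the carbon between its two oxygens. In the 3-fluorophenyl member it is a second benzene ring with fluorine at a meta position. This group sits further off: it is on no reacting atom and on no neighbour of one. Each alpha-oxoketene product carries its member's group unchanged, and carbon monoxide is the second product.

Either member's barrier starts from the reactant at its lowest located minimum; which barrier is the lower is said only for gaps over 1.0 kcal/mol; the kind of energy and the level stay the same throughout: electronic energy, at B3LYP-D3(BJ)/def2-SVP; both media are asked on one set of geometries, optimised in the gas phase.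

The 1,3-dioxolan-2-yl member comes to a barrier of 29.9 kcal/mol in the gas phase, the 3-fluorophenyl member to one of 29.3 kcal/mol; with 0.6 kcal/mol between the two, the barriers are too close to call.

The barriers in a conductor-like polarizable continuum model of acetonitrile are 32.9 kcal/mol for the 1,3-dioxolan-2-yl member and 31.7 kcal/mol for the 3-fluorophenyl member: the 3-fluorophenyl member has the lower one, by 1.2 kcal/mol.

From the gas phase to the conductor-like model of acetonitrile the 1,3-dioxolan-2-yl member's barrier moves by +3.0 kcal/mol and the 3-fluorophenyl member's by +2.4 kcal/mol; the 3-fluorophenyl member's barrier less the 1,3-dioxolan-2-yl member's makes a gap of -0.6 kcal/mol before the change and of -1.2 kcal/mol after, a move of 0.6 kcal/mol.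

Over 345 counted pairs, made of 238 reactions of this class, the same change of medium moves a barrier by 3.0 kcal/mol in the median and a pair's gap by 0.4 kcal/mol, sizes without sign; eight of ten gaps move by 0.9 kcal/mol or less; where the gap is called in the gas phase, in 196 pairs, the order holds in the conductor-like model of acetonitrile in 183, turns in none and is too close to call in 13; this pair is one of those counted.

If a further pair of this class is in question, take the gap in the gas phase as the estimate of the gap in the conductor-like model of acetonitrile, usually to within 0.9 kcal/mol; the barriers themselves move at least twice as far: 3.0 kcal/mol in the median against 0.4 kcal/mol; how true the continuum model is lies outside these numbers.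

Here the gap moves by 0.6 kcal/mol and so lies within the 0.9 kcal/mol that eight of ten keep; and an order that cannot be called in the gas phase is called in the conductor-like model of acetonitrile: the lower barrier is the 3-fluorophenyl member's.

How often such an estimate holds was counted on some computed cases of the class; for further cases it may hold less often.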